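What could the forecaster see? The two drawn structures, the list of bonds that change, the level and the medium. What could it not see? Any number of the calculation. I start from the same place.

The reactant is `[H]/[N:6]=[CH:1]/CC(=C)[CH:4]([NH2:9])[CH2:8]C`. The product is `[H]/[N:9]=[CH:4]/C(=C)C[CH:1]([NH2:6])[CH2:8]C`. I read the atoms off one by one. C1 is the imine carbon, joined to N6 by a double bond. C4 carries the amine nitrogen N9, and N9 carries H9. C8 is the methylene carbon of the ethyl group, and it sits on C4. Between C1 and C4 runs a linker with a pendant methylidene group.

Now the changes. C8-C4 breaks. C1-C8 forms. N9-H9 breaks. N6-H9 forms. C4-N9 rises to a double bond. C1-N6 drops to a single bond. I count the reacting atoms around: C1, N6, H9, N9, C4, C8. That is a ring of six atoms at the transition state. An ethyl group and a hydrogen change places with a double bond. Good. I commit to that and move on.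

Next, the forecast. The forecaster reasoned that the migrating group is a carbon and that this decides the cost. It reasoned that an alkyl carbon could bridge two centres less easily than a hydrogen. The bond between the saturated carbons would therefore have to stretch a long way before overlap with C1 could develop. The forecaster expected the barrier to be set mostly by that breaking bond. The forming bond from C1 to C8 should accordingly be long at the saddle point. The forecaster thought the hydrogen transfer between the two nitrogens comparatively easy. It expected H9 to be roughly midway, somewhat nearer N9 than N6. The forecaster judged making and breaking to be balanced around the ring, and it expected only a mild release of energy. From this it concluded that the transition state would be central.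

Now the geometry. I take the carbon transfer to begin with. The optimised saddle point has a C1-C8 distance of 2.28 Å at the transition state. The forecast of 2.22 Å for C1-C8 is 0.06 Å shorter than the calculated value and counts as a hit. On the other side of C8, the structure shows a C8-C4 distance of 2.60 Å, against a C8-C4 distance of 1.55 Å at the reactant end of the path.

Then the hydrogen. In the computed structure I find an N6-H9 distance of 1.48 Å at the transition state and an N9-H9 distance of 1.13 Å. On this length, the forecast of 1.30 Å for N6-H9 is 0.18 Å shorter than the calculated value.

How high is the climb? A convention comes in here: the level is ωB97M-V/def2-TZVP//B3LYP-D3(BJ)/def2-SVP in the gas phase and the energies are given in electronic energy, unless something else is named; a barrier is counted from the minimum at the reactant end of the path. The calculation gives a barrier of 77.0 kcal/mol in electronic energy above the minimum at the reactant end of the path at ωB97M-V/def2-TZVP//B3LYP-D3(BJ)/def2-SVP in the gas phase. The blind forecast of 52.0 kcal/mol for the barrier in electronic energy above the minimum at the reactant end of the path at ωB97M-V/def2-TZVP//B3LYP-D3(BJ)/def2-SVP in the gas phase lies 25.0 kcal/mol under the calculated value. For the step as a whole it finds a -2.4 kcal/mol reaction energy in electronic energy between the minima at the two ends of the path at ωB97M-V/def2-TZVP//B3LYP-D3(BJ)/def2-SVP in the gas phase.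

How far have the bonds come at the top? One note on the quantities: the bond orders are of Wiberg's kind, in the IAO basis and the charges are IAO charges, at B3LYP-D3(BJ)/def2-SVP. For the carbon pair, C8-C4 stands at 78% of its change in bond order at the transition state, and C1-C8 stands at 38% of its change in bond order. For the hydrogen pair, N9-H9 stands at 34% of its change in bond order, and N6-H9 stands at 31% of its change in bond order. Over the whole set, the four forming and breaking bonds have made 45% of their change in bond order on average. As for where the saddle point lies on the path, the blind forecast that the transition state would be central holds: the saddle point is central.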